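`[H]/N=[C:6]1/[NH:1]C=N[CH2:3]1`

Let us draw the small ring in which everything happens: N1, C6, C3 and the hydrogen H3. Four atoms, and we can trace them on the reactant `[H]/N=[C:6]1/[NH:1]C=N[CH2:3]1`. N1 is a ring nitrogen that already carries one hydrogen, C6 is the ring carbon that bears the exocyclic imine group, and C3 is the methylene carbon next to it, which holds H3. N1 and C3 are both bonded to C6, so H3 has to pass across C6 from one neighbour to the other.

On the product side we write `N=[C:6]1[NH2+:1][CH-]N=[CH:3]1`. There N1 carries two hydrogens and a formal positive charge, the carbon between the two ring nitrogens carries the formal negative charge, its C=N bond has dropped to a single bond, and C3 is drawn with a double bond to its ring nitrogen. So the bookkeeping is short. C3-H3 breaks. N1-H3 forms. The whole change is `[H]/N=[C:6]1/[NH:1]C=N[CH2:3]1>>N=[C:6]1[NH2+:1][CH-]N=[CH:3]1`.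

What do we want to know? Where do the atoms of the four-membered ring stand at the two ends of the stretch in which the bonds change? Where on that stretch does the transition state lie? How high is the barrier? And does the path show one stage or several?

We need some conventions on the board. For the bonds, the charges are IAO charges and the bond orders are of Wiberg's kind, in the IAO basis. For the energies, the level is B3LYP-D3(BJ)/def2-SVP in the gas phase and the energies are given in electronic energy, unless something else is named; a barrier is counted from the minimum at the reactant end of the path.

Now we walk along the path from the reactant end, and we keep our eyes on H3 and its two partners. The calculation gives us a point close to the start: 4% into the stretch of the path in which the bonds change, the electronic energy at B3LYP-D3(BJ)/def2-SVP in the gas phase stands at 27.2 kcal/mol above the minimum at the reactant end of the path; N1-H3 is 2.02 Å long (bond order 0.02), C3-H3 is 1.14 Å long (0.83).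

Next we ask for the top of the path. According to the calculation, the transition state lies at 61% of the stretch of the path in which the bonds change. We look at the same two distances there: 61% into the stretch of the path in which the bonds change, the electronic energy at B3LYP-D3(BJ)/def2-SVP in the gas phase stands at 77.8 kcal/mol above the minimum at the reactant end of the path; N1-H3 is 1.35 Å long (bond order 0.44), C3-H3 is 1.75 Å long (0.28). As for its character, judged by how far the bond changes have come, the transition state is central.

How do the two bonds to H3 run through their changes? The calculation finds that C3-H3 reaches half of its change at 47% of the stretch of the path in which the bonds change. It also finds that N1-H3 reaches half of its change at 61% of that stretch. On the form of the path as a whole, the path runs in one stage.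

Then the height itself. The calculation gives a 77.8 kcal/mol barrier in electronic energy above the minimum at the reactant end of the path at B3LYP-D3(BJ)/def2-SVP in the gas phase. On the same geometries the calculation gives a 78.5 kcal/mol barrier in electronic energy above the minimum at the reactant end of the path at ωB97M-V/def2-TZVP//B3LYP-D3(BJ)/def2-SVP in the gas phase.

What remains is the product end, where we look once again at H3 between N1 and C3. There the calculation places our closing point: 96% into the stretch of the path in which the bonds change, the electronic energy at B3LYP-D3(BJ)/def2-SVP in the gas phase stands at 63.5 kcal/mol above the minimum at the reactant end of the path; N1-H3 is 1.05 Å long (bond order 0.80), C3-H3 is 2.16 Å long (0.03).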